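The ring of atoms in which the bonds change in `C1CC1[N+:7](=[CH2:1])[O-:2].N#C[C:5]#[C:3]C#N>>N#C[C:5]1=[C:3](C#N)[O:2][N:7](C2CC2)[CH2:1]1` has five members at the saddle point: C1, N7, O2, C3 and C5, read around the ring. Three of these atoms come from `C=[N+]([O-])C1CC1` and two from `N#CC#CC#N`. The step drawn here, read from left to right, is a 1,3-dipolar cycloaddition of a nitrone to an alkyne.

In the nitrone, C1 is a methylene end that carries two hydrogens and is joined to N7 by a double bond as drawn. N7 bears the formal positive charge. O2 is joined to N7 by a single bond, bears the formal negative charge and carries no other group. N7 has one further substituent, a cyclopropyl group, attached through one of its ring carbons. Apart from the two hydrogens on C1, that group is the only thing the three reacting atoms of the nitrone carry.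

In the alkyne, C5 and C3 are joined by a triple bond, and each of them carries one cyano group. The molecule is symmetrical as drawn, with the same group on C5 and on C3, so these two carbons differ only by their labels. Whichever of them meets O2, the same product is drawn.

Two bonds form: C1-C5 joins the methylene carbon to one alkyne carbon, and O2-C3 joins the oxygen to the other. C1-N7 drops to a single bond. C5-C3, a triple bond in the alkyne, stands as a double bond in the product. N7-O2 is drawn as a single bond on both sides of the arrow. No bond is drawn as breaking, and every atom of the two partners is still present in `N#C[C:5]1=[C:3](C#N)[O:2][N:7](C2CC2)[CH2:1]1`. There, the product is drawn with no formal charge on N7 or O2. The cyclopropyl group remains on N7, and one cyano group remains on each of C5 and C3. C1 stands as a methylene carbon between N7 and C5, and O2 stands between N7 and C3. The drawings fix which atoms are joined at the two ends of the path, with C1-C5 and O2-C3 absent from the reactants and present in the product.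

Energies are electronic, at B3LYP-D3(BJ)/def2-SVP in the gas phase, counted from the complex of the two partners; how far a bond has come means the share made of its change in Wiberg bond order between the path's two ends. The barrier comes to 9.8 kcal/mol, the reaction energy to -36.9 kcal/mol. The saddle point in numbers: C1-C5 2.16 Å (bond order 0.35) and O2-C3 2.08 Å (bond order 0.32). The 223 steps of its class, computed alike, have a median of 31% for how far the two forming bonds have come at the saddle point, and eight of ten lie between 28% and 33%; here it is 31% on the mean: this step lies inside that span. Cut in two at their median reaction energy, -43.3 kcal/mol, these steps part so: the more downhill half has its saddle points at a median of 29%, the other half at 32%: in this class the bonds have come less far at the saddle points of the more downhill steps; this step is of the less downhill half. Its class beside two others computed alike, in the order of their median reaction energies; each gives that median and the median of how far the bonds have come at the saddle points: this step's own class, 223 steps: -43.3 kcal/mol, 31%; 45 steps of the kind a 1,3-dipolar cycloaddition of an azimine to an alkene: -26.9 kcal/mol, 39%; 632 steps of the kind an electrocyclic ring opening of a cyclobutenone to a vinylketene: -1.5 kcal/mol, 59%. A next step of this step's class has 3 points to allow for around the class's median: eight of ten or more of its steps keep within that; less far the more downhill that next step is.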